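The forecaster saw the drawn structures, the bonds that change, and the level and medium of the calculation, and it saw no energy, length or charge from that calculation. The step in front of it is `CC(=O)[N-:3]/[N+:8](C)=[N:5]/C.c1cc([C:9]#[CH:1])co1>>CC(=O)[N:3]1[N:8](C)[N:5](C)[C:9](c2ccoc2)=[CH:1]1`. As drawn, from left to right, this step is a 1,3-dipolar cycloaddition of an azimine to an alkyne. Partner A is `C/[N:5]=[N+:8](\C)[N-:3]C(C)=O`, which bears N3, N5 and N8, and partner B is `[CH:1]#[C:9]c1ccoc1`, which bears C1 and C9.

Start with the drawing. N3 carries the acetyl group and the formal negative charge. N8 carries a methyl group and the formal positive charge, and N5 carries a methyl group as well. On the alkyne, C9 bears the furan ring and C1 bears a hydrogen. Two bonds form, N5-C9 and N3-C1, and they close a five-membered ring. N5-N8 drops to a single bond, and the product has a double bond between C1 and C9.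

The forecaster reasoned that the acetyl group would pull electron density out of N3. It expected N5 to be the more nucleophilic end of the dipole. It also expected C1 to be the more accessible and more electrophilic of the two alkyne carbons. The forecaster concluded that N3-C1 should be the shorter forming bond and that N5-C9 should trail it. The forecaster thought the azimine a reactive, high-energy dipole. It reasoned that two strong sigma bonds and the release of charge separation should make the step strongly exothermic. It expected an early transition state, with both forming bonds still long. From this it reasoned toward one figure for the barrier and one length for each forming bond.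

Now the calculation. Energies are given in electronic energy at ωB97M-V/def2-TZVP//B3LYP-D3(BJ)/def2-SVP in the gas phase, unless something else is named, and a barrier is counted from the separated molecules. Across the whole step it has a reaction energy in electronic energy between the separate, relaxed molecules of the two sides at ωB97M-V/def2-TZVP//B3LYP-D3(BJ)/def2-SVP in the gas phase that comes to -66.7 kcal/mol. The path has a single stage, and its saddle point has a single imaginary frequency of 357i cm-1. How high is the climb to it? The barrier in electronic energy above the separated molecules in the gas phase, always with the saddle point and the minima on both sides as optimised at B3LYP-D3(BJ)/def2-SVP, comes to 6.6 kcal/mol at B3LYP-D3(BJ)/def2-SVP, 15.4 kcal/mol at B3LYP/6-31G(d), 11.8 kcal/mol at B3LYP-D3(BJ)/def2-TZVP, 9.1 kcal/mol at ωB97X-D/def2-SVP and 12.4 kcal/mol at ωB97M-V/def2-TZVP. The blind forecast of 18.0 kcal/mol for the barrier in electronic energy above the separated molecules at ωB97M-V/def2-TZVP//B3LYP-D3(BJ)/def2-SVP in the gas phase came out 5.6 kcal/mol too high.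

Next comes the geometry of the saddle point. Take the new bond at the furan-bearing carbon. The optimised structure has an N5-C9 distance of 2.24 Å at the transition state. The forecast of 2.40 Å for N5-C9 came out 0.16 Å too long. At the terminal alkyne carbon the structure shows an N3-C1 distance of 2.08 Å. The forecast of 2.15 Å for N3-C1 came out 0.07 Å too long, which counts as a hit. The path ends with an N5-C9 distance of 1.44 Å at the product end of the path and an N3-C1 distance of 1.40 Å. What moves at the saddle point? N5-C9 makes up 47% of the stretching of the two forming bonds in the imaginary mode, and N3-C1 makes up 53% of the stretching of the two forming bonds in the imaginary mode.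

What does reaching that geometry cost each molecule? The electronic distortion energy of partner A at B3LYP-D3(BJ)/def2-SVP in the gas phase, 10.1 kcal/mol, and that of partner B, 10.9 kcal/mol, are about the same. Against that cost stands an electronic interaction energy of -14.3 kcal/mol between the two distorted partners at the transition state at B3LYP-D3(BJ)/def2-SVP in the gas phase.

Then the orbitals. Partner A has the HOMO of partner A at -6.1 eV at B3LYP-D3(BJ)/def2-SVP and the LUMO of partner A at -1.8 eV at B3LYP-D3(BJ)/def2-SVP. Partner B has the HOMO of partner B at -6.4 eV at B3LYP-D3(BJ)/def2-SVP and the LUMO of partner B at -0.5 eV at B3LYP-D3(BJ)/def2-SVP. The gap from the HOMO of partner B to the LUMO of partner A at B3LYP-D3(BJ)/def2-SVP, 4.6 eV, is smaller than the gap from the HOMO of partner A to the LUMO of partner B at B3LYP-D3(BJ)/def2-SVP, 5.6 eV.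

The remaining question concerns electrons and bonds at the saddle point. Charges are IAO charges and bond orders are Wiberg bond orders in the IAO basis, at B3LYP-D3(BJ)/def2-SVP. Charge passes between the partners: partner A has given up 0.05 e of charge at the transition state, and partner B has taken up 0.05 e of charge at the transition state. The new bonds appear as N5-C9 with a bond order of 0.29 at the transition state and N3-C1 with a bond order of 0.36. The bonds of the old framework stand as N5-N8 with a bond order of 1.38, C9-C1 with a bond order of 2.42 and N8-N3 with a bond order of 1.22. N5-C9 has covered 29% of the way to its product bond order, and N3-C1 has covered 33% of the way to its product bond order. The two forming bonds have made 31% of their change in bond order on average. The blind forecast that the transition state would be early holds: the transition state is early.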